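This is my step: `C[SiH2:4][CH2:7][C@H:9](c1ccoc1)[F:2]>>C[SiH2:4][F:2].c1cc([CH:9]=[CH2:7])co1`. Si4-F2 has to form. Si4-C7 has to break, and C9-F2 has to break too. C7-C9 rises to a double bond.

Now I read the reactant atom by atom. Si4 carries a methyl group and two hydrogens, and it is joined to the methylene carbon C7. C7 is joined to C9. C9 holds F2, one hydrogen and the furan ring. Si4 and F2 are not bonded at the start. They stand on C7 and C9, which are neighbours. The fluorine has to pass from C9 to Si4 while Si4 leaves C7.

The step drawn here, read from left to right, is a four-centre beta-elimination of a 2-substituted ethylsilane.

I have three questions. How high is the barrier? From which zero do I count it? What happens to the number when I keep the geometries and change the level?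

I fix my terms now: here the level is ωB97M-V/def2-TZVP//B3LYP-D3(BJ)/def2-SVP in the gas phase, energies are told in electronic energy and a barrier is measured from the reactant at its lowest located minimum, save where something else is named. The step carries a 30.6 kcal/mol barrier at ωB97M-V/def2-TZVP//B3LYP-D3(BJ)/def2-SVP in the gas phase, in electronic energy, above the reactant at its lowest located minimum.

One molecule goes in. I have no partners to count from. The path does have a minimum at its reactant end, and I take that as a second starting point. That start brings a 28.8 kcal/mol barrier at ωB97M-V/def2-TZVP//B3LYP-D3(BJ)/def2-SVP in the gas phase, in electronic energy, above the minimum at the reactant end of the path.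

Now the level. I hold the geometries and swap the method for the energy. On the geometries optimised at B3LYP-D3(BJ)/def2-SVP, the saddle point's and those of the minima on both sides, the barrier in electronic energy above the reactant at its lowest located minimum in the gas phase comes to 31.4 kcal/mol at B3LYP-D3(BJ)/def2-SVP, 29.7 kcal/mol at B3LYP-D3(BJ)/6-31G(d), 36.4 kcal/mol at M06-2X/6-311+G(d,p) and 30.6 kcal/mol at ωB97M-V/def2-TZVP.

What does each swap do to the count? Set against B3LYP-D3(BJ)/def2-SVP, B3LYP-D3(BJ)/6-31G(d)//B3LYP-D3(BJ)/def2-SVP lowers the barrier, counted from the reactant at its lowest located minimum, by 1.7 kcal/mol; both barriers are in electronic energy in the gas phase. I stay with the same reference for the next one. Set against B3LYP-D3(BJ)/def2-SVP, M06-2X/6-311+G(d,p)//B3LYP-D3(BJ)/def2-SVP raises the barrier, counted from the reactant at its lowest located minimum, by 5.0 kcal/mol; both barriers are in electronic energy in the gas phase.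

Where does the step lead? It leaves two molecules, `C[SiH2]F` and `C=Cc1ccoc1`. Silicon now holds the fluorine, and a vinyl group stands on the furan ring. I note a -21.7 kcal/mol reaction energy at B3LYP-D3(BJ)/def2-SVP in the gas phase, in electronic energy, between the minima at the two ends of the path. I close on a -23.2 kcal/mol reaction energy at ωB97M-V/def2-TZVP//B3LYP-D3(BJ)/def2-SVP in the gas phase, in electronic energy, between the minima at the two ends of the path.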